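How high is the barrier in `C[C@H:2]1[CH:3]=[C:7](c2ccc(Br)cc2)[CH2:5][C:6]1=[O:4]>>C/[CH:2]=[CH:3]\[C:7](c1ccc(Br)cc1)=[CH2:5].[C-:6]#[O+:4]`, and what does its transition state look like?

The forecaster thought of a single transition state, one in which both ring bonds to C6 would be stretched at the same moment. As drawn, from left to right, this step is a cheletropic loss of carbon monoxide from a cyclic ketone to a diene.

Before we follow that thought, let us read the drawing slowly, as you would with a pencil in hand. The reactant has a five-membered ring made of C2, C3, C7, C5 and C6. C6 is the carbonyl carbon, double-bonded to O4, and it sits between C2 and C5. C2 carries a methyl group, C7 carries a bromophenyl group, and C3 and C7 are joined by the ring's double bond. On the right of the arrow the ring is gone. C2-C6 and C5-C6 break, so C6 and O4 leave as carbon monoxide. In the open chain that remains, C2-C3 rises to a double bond, C7-C5 rises to a double bond, and C3-C7 drops to a single bond. The four carbons C2, C3, C7 and C5 now make up a diene, with the methyl group at one end and the bromophenyl group on an inner carbon.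

Now follow the reasoning from these drawings. The forecaster reasoned that two strong carbon-carbon bonds would have to be paid for here. It expected the reward to arrive only toward the end of the path, in the conjugated diene and the very strong bond of carbon monoxide. The ring would also have to twist for the carbonyl fragment to depart. The forecaster concluded that the step would be sluggish.

For the lengths, it reasoned that the methyl group on C2 should stabilise the forming C2-C3 double bond and the radical-like character at C2. It expected the bromophenyl group on C7 to count for little at the breaking bonds, since that group would be remote from them. So the forecaster expected C2-C6 to stretch somewhat further than C5-C6 at the transition state. For the position on the path, it reasoned that the carbon-oxygen bond would still fall short of a triple bond at that point and that the diene would be only partly formed. The forecaster concluded that the transition state would be central.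

Now we can set the calculation beside all this. Unless something else is named, an energy here is an electronic energy at PBE0-D3(BJ)/def2-TZVP on geometries from B3LYP-D3(BJ)/def2-SVP in the gas phase, and a barrier is counted from the reactant at its lowest located minimum. For the balance of the whole step, the calculation has a reaction energy in electronic energy between the separate, relaxed molecules of the two sides at PBE0-D3(BJ)/def2-TZVP//B3LYP-D3(BJ)/def2-SVP in the gas phase that comes to 37.2 kcal/mol. The climb itself comes out as a 61.3 kcal/mol barrier in electronic energy above the reactant at its lowest located minimum at PBE0-D3(BJ)/def2-TZVP//B3LYP-D3(BJ)/def2-SVP in the gas phase. The blind forecast of 49.0 kcal/mol for the barrier in electronic energy above the reactant at its lowest located minimum at PBE0-D3(BJ)/def2-TZVP//B3LYP-D3(BJ)/def2-SVP in the gas phase was 12.3 kcal/mol too low.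

Next come the two bonds that break. The ring begins with C2-C6 at 1.54 Å at the reactant end of the path and C5-C6 at 1.53 Å. Turning to the saddle point, the optimised structure has C2-C6 at 2.13 Å at the transition state. The forecast of 2.30 Å for C2-C6 was 0.17 Å too long. The other bond to C6 gives C5-C6 at 2.16 Å. The forecast of 2.15 Å for C5-C6 was 0.01 Å too short, which counts as a hit. C2-C6 at the transition state, 2.13 Å, and C5-C6, 2.16 Å, are about the same.

Now the bonding itself. Bond orders are Wiberg bond orders in the IAO basis and charges are IAO charges, at B3LYP-D3(BJ)/def2-SVP. The two breaking bonds carry a C2-C6 bond order of 0.38 at the transition state and a C5-C6 bond order of 0.39. Around the remaining carbons, the structure has a C2-C3 bond order of 1.40, a C7-C5 bond order of 1.39 and a C3-C7 bond order of 1.37. The departing unit has a C6-O4 bond order of 2.25. Its carbon goes from C6 with a charge of 0.39 e at the reactant end of the path to C6 with a charge of 0.20 e at the transition state.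

How far along is all this? On average the two breaking bonds stand at 60% of their change in bond order, and at the transition state, C5-C6 and C2-C6 are about equally far along. The calculation reports a synchronicity of 1.00 at the transition state. The path runs in one stage. On where the saddle point stands, the blind forecast that the transition state would be central holds: the saddle point is central. On the same geometries the more reliable ωB97M-V/def2-TZVP gives this step a reaction energy of +27.1 kcal/mol.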